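Let us start with what is on the board. The reactant `CC1[C:2](=O)[CH:3]1[CH:9]=[C:7]=O` is a three-membered ring. One ring carbon, C2, is a carbonyl carbon. Its neighbour C3 carries a side arm: C9, and behind it C7, the central carbon of a ketene group. The remaining ring carbon bears a methyl group and keeps all its partners. The product `CC1[C:2](=O)[C:7](=O)[CH:9]=[CH:3]1` is a five-membered ring with two carbonyl groups side by side and a double bond in the ring.

Which bonds have to change to get from one drawing to the other? C2-C3 breaks, and that opens the three-membered ring. C2-C7 forms, and that closes the five-membered ring. C9-C3 rises to a double bond, and C7-C9 drops to a single bond. The carbonyl carbon thus leaves one end of the C3, C9, C7 chain and arrives at the other end. The reacting atoms C2, C3, C9 and C7 make up a ring of four atoms at the transition state.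

What would one expect from the drawings alone? The forecaster reasoned that the bond of the small ring should be weakened by the carbonyl group on one end and the ketene arm on the other. It reasoned that C7 would come within reach of C2 only once the ring had largely opened. The forecaster therefore expected the breaking to run ahead of the forming through one saddle point, and it expected the new bond to close in a second phase behind the barrier. The forecaster thought that a strongly downhill reaction should pull the transition state toward the reactant side, but it argued that a real bond between two carbons would have to break before anything is won, so it guessed a central position. For the height, the forecaster judged that opening this ring should cost less than opening a plain three-membered carbon ring.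

Now we walk along the computed path. Two conventions before that: energies are given in electronic energy at B3LYP-D3(BJ)/def2-SVP in the gas phase, unless something else is named, and a barrier is counted from the minimum at the reactant end of the path, and bond orders are Wiberg bond orders in the IAO basis.

We look at the two bonds on C2, near the start of the stretch: at 24% of the stretch of the path in which the bonds change the electronic energy at B3LYP-D3(BJ)/def2-SVP in the gas phase is 30.7 kcal/mol above the minimum at the reactant end of the path, with C2-C7 at 2.26 Å (bond order 0.11), C2-C3 at 1.75 Å (0.72).

Where does the top of the path sit? The transition state lies at 42% of the stretch of the path in which the bonds change. On that position, the blind forecast that the transition state would be central holds: judged by how far the bond changes have come, the transition state is central.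

How high is it there? The calculation finds a barrier in electronic energy above the minimum at the reactant end of the path at B3LYP-D3(BJ)/def2-SVP in the gas phase that comes to 40.0 kcal/mol. On the same geometries, the second method yields a barrier in electronic energy above the minimum at the reactant end of the path at ωB97M-V/def2-TZVP//B3LYP-D3(BJ)/def2-SVP in the gas phase that comes to 43.2 kcal/mol. The blind forecast of 27.0 kcal/mol for the barrier in electronic energy above the minimum at the reactant end of the path at B3LYP-D3(BJ)/def2-SVP in the gas phase was 13.0 kcal/mol too low.

Next we ask where each of the two bonds on C2 passes its midpoint. C2-C3 is half changed at 42% of the stretch of the path in which the bonds change, and C2-C7 is half changed at 50% of that stretch. As to the sequence, the blind forecast that C2-C3 would change before C2-C7 along the path has the numbers leaning in its favour: they put C2-C3 ahead, though not by enough on every measure for a firm call.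

What remains is the product end, where we look at the same two distances again: at 95% of the stretch of the path in which the bonds change the electronic energy at B3LYP-D3(BJ)/def2-SVP in the gas phase is 19.2 kcal/mol below the minimum at the reactant end of the path, with C2-C7 at 1.68 Å (bond order 0.81), C2-C3 at 2.20 Å (0.05).

Concerning the shape of the whole path, the blind forecast that the path would run in two stages does not hold: the path has a single stage.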